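Let us begin with what our forecaster can see: the drawn structures, the bonds that change and what is asked, and of the calculation's numbers it sees none. We write the same thing on the board: `c1(cc(Cl)ccc1)NC(=O)/C=C/[c:2]1[cH:10][c:1](c(cc1)C)[O:3][C:6]([CH:8]=[CH2:5])(C)C>>c1cc(cc(Cl)c1)NC(/C=C/[C:2]1=CC=C(C)[C:1]([C@H:10]1[CH2:5][CH:8]=[C:6](C)C)=[O:3])=O`. In kind, the step is a Claisen rearrangement of an allyl aryl ether.

Let us read the drawing slowly. In the reactant O3 ties the ring carbon C1 to C6, and C6 carries two methyl groups and the vinyl group made of C8 and C5. C10 is the ring carbon between C1 and C2, and it bears one hydrogen. C2 carries the unsaturated amide side chain. In the product C5-C10 forms and C6-O3 breaks. We also see O3-C1 rise to a double bond, C5-C8 drop to a single bond and C8-C6 rise to a double bond. C1-C10 and C10-C2 each drop to a single bond.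

So what would someone with only this drawing say? The forecaster reasoned that the ring would give up its benzene character for a dienone. It judged the plain allyl aryl ether to be the yardstick for the barrier. The forecaster judged the two methyl groups on C6 to be decisive. It expected them to weaken the carbon-oxygen bond and to stabilize positive charge at C6. It also expected the trisubstituted alkene of the product to help. The forecaster reasoned that the side chain on C2 should help slightly through conjugation. These effects should bring the barrier below the yardstick. For the geometry, the forecaster pictured a dissociative transition state. It reasoned that the tertiary center would stretch C6-O3 further than in a simple allyl ether. It expected C5-C10 to stay long because the tertiary center would keep the two termini loosely bound.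

Now we turn to the calculation: numbers mean gas-phase electronic energy, measured from the minimum on the reactant side. A neural network potential named OrbMol v2 yielded both geometries and energies.

Setting reactant beside product, we write down a reaction energy that comes to 5.4 kcal/mol between the minima at either end. The step itself carries a 32.9 kcal/mol barrier. The blind guess of 30.0 kcal/mol for the barrier turned out 2.9 kcal/mol too low. The path started from a single initial conformer.

Now to the bonds on the board. The bond orders are Wiberg's, computed with GFN2-xTB. In the ring, the calculation reports a C1-C10 bond order of 1.21 at the transition state and a C10-C2 bond order of 1.22. Toward the new carbonyl group we read an O3-C1 bond order of 1.43. In the vinyl fragment the saddle point has a C8-C6 bond order of 1.39 and a C5-C8 bond order of 1.49.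

Let us take the breaking bond next, where the saddle point shows a C6-O3 bond order of 0.28. In the reactant we find C6-O3 at 1.44 Å at the path's reactant end, and the saddle point has C6-O3 at 2.10 Å in the transition state. The guess of 2.45 Å for C6-O3 came out 0.35 Å too long.

That leaves the forming bond, with a C5-C10 bond order of 0.34. The product has C5-C10 measuring 1.57 Å at the product end, and the saddle point has C5-C10 measuring 2.16 Å in the transition state. The forecast of 2.45 Å for C5-C10 lay 0.29 Å too long. The potential imitates ωB97M-V with def2-TZVPD. The energy of the saddle point was lowered by three tenths of a kcal/mol, to agree with DFT on similar steps.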